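Today we have one molecule and two ways out of it. Look at `O=[S@@:6]1[CH2:5][C:7](C(F)F)=[CH:9][CH2:8][O:3]1`. Walk round the ring and you meet six atoms: S6, C5, C7, C9, C8 and O3. S6 also carries an oxygen outside the ring, C7 carries the difluoromethyl group, and the ring's double bond is C7-C9. C5 and C8 are the two methylene carbons of the ring.

What happens to this ring? It comes apart into two molecules, and you can read that straight off the drawing: `O=[S@@:6]1[CH2:5][C:7](C(F)F)=[CH:9][CH2:8][O:3]1>>O=[S:6]=[O:3].FC(F)[C:7](=[CH2:5])[CH:9]=[CH2:8]`. Now count the changes. C5-S6 breaks. C8-O3 breaks. One of these is a carbon-sulfur bond and the other a carbon-oxygen bond, and they lie on either side of the O3-S6 bond. S6 and O3 stay bonded to each other and leave as sulfur dioxide, and O3-S6 rises to a double bond. The four ring carbons become a diene that still holds the difluoromethyl group on C7. C5-C7 rises to a double bond, C9-C8 rises to a double bond, and C7-C9 drops to a single bond. C5 and C8 are now the two methylene ends of that diene.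

So where is the fork? You won't find it in the bonds or in the products. Both paths start from this one reactant, break the same two bonds and arrive at the same two molecules. On each path the reacting atoms form a ring of six atoms at the transition state. What separates the paths is a name: one is endo, the other exo.

That leaves you some open questions. Where does each transition state stand on its path? How high is each barrier? And what can you find at the two transition states that tells them apart? Let's take them in turn.

Before you read anything at the transition states, note that the bond orders are of Wiberg's kind, in the IAO basis and the charges are IAO charges, at B3LYP-D3(BJ)/def2-SVP. Where does each saddle point stand between the ring and the two molecules it gives? The transition state is central in both paths.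

Now for the energies: barriers are counted from the reactant at its lowest located minimum; unless something else is named they are given in electronic energy, in the gas phase, at ωB97M-V/def2-TZVP//B3LYP-D3(BJ)/def2-SVP. Let's begin with the ends of the two paths. Do they differ? The reaction energy in electronic energy between the separate, relaxed molecules of the two sides at ωB97M-V/def2-TZVP//B3LYP-D3(BJ)/def2-SVP in the gas phase on the exo path, 11.4 kcal/mol, and that on the endo path, 11.4 kcal/mol, are about the same.

Next come the barriers. How high is the saddle point on each path? Going from the exo path to the endo path lowers the barrier in electronic energy above the reactant at its lowest located minimum at ωB97M-V/def2-TZVP//B3LYP-D3(BJ)/def2-SVP in the gas phase by 3.4 kcal/mol, from 29.6 kcal/mol to 26.2 kcal/mol. What is the verdict on the two? The endo path is favoured over the exo path, of the paths computed.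

Now put the two transition states side by side. What do you see when you compare the progress of the bonds and the charges on the atoms they join? The two paths are about the same in the mean share of their change in bond order that the two breaking bonds have made, the charge on C5, the charge on C8, the charge on S6 and the synchronicity, all at the transition state.

Read one more atom, the ring oxygen O3, which starts out bonded to both C8 and S6. The endo path shows O3 with a charge of -0.68 e at the endo transition state, and the exo path shows O3 with a charge of -0.66 e at the exo transition state.

Last, take the gap you already have and set a second pair of barriers beside it. What does the method used for the geometries give by itself? The barrier in electronic energy above the reactant at its lowest located minimum at B3LYP-D3(BJ)/def2-SVP in the gas phase on the exo path, 24.3 kcal/mol, is higher than that on the endo path, 21.4 kcal/mol.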